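Bonds to make in `C[C:7]#[N+:6][CH2-:2].C[C:9](CC#N)=[CH2:8]>>C[C:7]1=[N:6][CH2:2][C@@:9](C)(CC#N)[CH2:8]1`: C7-C8 and C2-C9. No bond breaks as drawn, N6-C7 drops from a triple to a double bond, and C8-C9 drops to a single bond. As drawn, from left to right, this step is a 1,3-dipolar cycloaddition of a nitrile ylide to an alkene.

Reading the labels on the ylide side: N6 carries the positive charge and is bonded to C7, which bears a methyl group, and to C2, the methylene end with the negative charge. On the alkene side, C8 is the methylene end of the double bond, and C9 carries a methyl group plus a methylene bearing the cyano group. C7 bonds to C8 and C2 bonds to C9, so a five-membered ring closes through N6.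

The saddle point and the minima on both sides were optimised at B3LYP-D3(BJ)/def2-SVP. Every other level here is a single point on those geometries. How high is the barrier at the geometry's own level? What does each other level do to that number? And what does the energy of the whole reaction come to at each one? Convention for these notes: what follows is electronic energy at B3LYP-D3(BJ)/def2-SVP in the gas phase, with each barrier counted from the separated molecules, wherever nothing else is named.

Shifts come first, each taken from the geometry's own level. Two levels differ from it in basis set alone. Going from B3LYP-D3(BJ)/def2-SVP to B3LYP-D3(BJ)/6-31G(d)//B3LYP-D3(BJ)/def2-SVP, in electronic energy in the gas phase, lowers the barrier, counted from the separated molecules, by 1.2 kcal/mol. Going from B3LYP-D3(BJ)/def2-SVP to B3LYP-D3(BJ)/def2-TZVP//B3LYP-D3(BJ)/def2-SVP, in electronic energy in the gas phase, raises the barrier, counted from the separated molecules, by 2.1 kcal/mol. Three levels bring in a different functional. Going from B3LYP-D3(BJ)/def2-SVP to M06-2X/6-311+G(d,p)//B3LYP-D3(BJ)/def2-SVP, in electronic energy in the gas phase, raises the barrier, counted from the separated molecules, by 1.9 kcal/mol. Going from B3LYP-D3(BJ)/def2-SVP to PBE0-D3(BJ)/def2-TZVP//B3LYP-D3(BJ)/def2-SVP, in electronic energy in the gas phase, moves the barrier, counted from the separated molecules, by 0.7 kcal/mol: the two values count as about the same. Going from B3LYP-D3(BJ)/def2-SVP to ωB97X-D/def2-SVP//B3LYP-D3(BJ)/def2-SVP, in electronic energy in the gas phase, raises the barrier, counted from the separated molecules, by 2.2 kcal/mol.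

Now the barriers themselves, level by level in that same order. The geometry's own level has a barrier that comes to 3.2 kcal/mol in electronic energy above the separated molecules at B3LYP-D3(BJ)/def2-SVP in the gas phase. The basis-set pair begins with a barrier that comes to 2.0 kcal/mol in electronic energy above the separated molecules at B3LYP-D3(BJ)/6-31G(d)//B3LYP-D3(BJ)/def2-SVP in the gas phase. Its partner is a barrier that comes to 5.3 kcal/mol in electronic energy above the separated molecules at B3LYP-D3(BJ)/def2-TZVP//B3LYP-D3(BJ)/def2-SVP in the gas phase. Among the levels with a different functional, the run opens with a barrier that comes to 5.1 kcal/mol in electronic energy above the separated molecules at M06-2X/6-311+G(d,p)//B3LYP-D3(BJ)/def2-SVP in the gas phase. Next stands a barrier that comes to 3.9 kcal/mol in electronic energy above the separated molecules at PBE0-D3(BJ)/def2-TZVP//B3LYP-D3(BJ)/def2-SVP in the gas phase. The run closes on a barrier that comes to 5.4 kcal/mol in electronic energy above the separated molecules at ωB97X-D/def2-SVP//B3LYP-D3(BJ)/def2-SVP in the gas phase.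

Last, the two ends of the step: the closed ring against the separated ylide and alkene. The geometry's own level has a -71.8 kcal/mol reaction energy in electronic energy between the separate, relaxed molecules of the two sides at B3LYP-D3(BJ)/def2-SVP in the gas phase. The basis-set pair begins with a -75.6 kcal/mol reaction energy in electronic energy between the separate, relaxed molecules of the two sides at B3LYP-D3(BJ)/6-31G(d)//B3LYP-D3(BJ)/def2-SVP in the gas phase. Its partner is a -67.0 kcal/mol reaction energy in electronic energy between the separate, relaxed molecules of the two sides at B3LYP-D3(BJ)/def2-TZVP//B3LYP-D3(BJ)/def2-SVP in the gas phase. The levels with a different functional start from a -77.5 kcal/mol reaction energy in electronic energy between the separate, relaxed molecules of the two sides at M06-2X/6-311+G(d,p)//B3LYP-D3(BJ)/def2-SVP in the gas phase. Then comes a -78.7 kcal/mol reaction energy in electronic energy between the separate, relaxed molecules of the two sides at PBE0-D3(BJ)/def2-TZVP//B3LYP-D3(BJ)/def2-SVP in the gas phase. The notes stop at a -81.3 kcal/mol reaction energy in electronic energy between the separate, relaxed molecules of the two sides at ωB97X-D/def2-SVP//B3LYP-D3(BJ)/def2-SVP in the gas phase.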